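Structures first, then the path. Here is the step as drawn: `CC(C)/[CH:5]=[S+:1]/[O-:7].C[C:3](C)=[CH:2]C(F)(F)F>>CC(C)[C@@H:5]1[S:1][O:7][C:3](C)(C)[C@@H:2]1C(F)(F)F`. On the left, C5 carries an isopropyl group and one hydrogen, and it is double-bonded to S1. S1 bears the positive charge, and O7, attached to S1, bears the negative charge. In the other molecule, C3 carries two methyl groups. Its neighbour C2 carries one hydrogen and the trifluoromethyl group. C2 and C3 share a double bond. The product is a five-membered ring. I trace it round: C5, S1, O7, C3, C2, and back to C5. So two bonds form: C5-C2 and O7-C3. C5-S1 drops to a single bond. C2-C3 drops to a single bond. The formal charges on S1 and O7 are gone in the product.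

The step drawn here, read from left to right, is a 1,3-dipolar cycloaddition of a sulfine (a thiocarbonyl oxide) to an alkene.

I fix my conventions now. For the energies, barriers are counted from the complex of the two partners; unless something else is named they are given in electronic energy, in the gas phase, at B3LYP-D3(BJ)/def2-SVP. For the bonds, by bond order is meant the Wiberg bond order in the IAO basis.

Now the path, from the reactant end. I watch C5-C2 and O7-C3. In the calculation, 3% into the stretch of the path in which the bonds change, the electronic energy at B3LYP-D3(BJ)/def2-SVP in the gas phase stands at 8.1 kcal/mol above the complex of the two partners; C5-C2 is 2.75 Å long (bond order 0.05), O7-C3 is 2.59 Å long (0.05).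

Next I want the top of the barrier. Where does the transition state lie? The transition state lies at 48% of the stretch of the path in which the bonds change. How far have the bond changes come there? Judged by how far the bond changes have come, the transition state is early. How high does it stand? The calculation gives a barrier of 16.4 kcal/mol in electronic energy above the complex of the two partners at B3LYP-D3(BJ)/def2-SVP in the gas phase. Beside it I set a barrier of 24.5 kcal/mol in electronic energy above the complex of the two partners at ωB97M-V/def2-TZVP//B3LYP-D3(BJ)/def2-SVP in the gas phase.

I return to the two new bonds. At the transition state, which of C5-C2 and O7-C3 has come further? At the transition state, C5-C2 and O7-C3 are about equally far along. And over the whole stretch, do they change together or one after the other? Along the path C5-C2 and O7-C3 change together. I pin down each bond by itself. Bond by bond, C5-C2 reaches half of its change at 57% of the stretch of the path in which the bonds change, and O7-C3 reaches half of its change at 60% of that stretch. The path has a single stage.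

I go on along the path, past the transition state. I read C5-C2 and O7-C3 once more. Along the computed path, 98% into the stretch of the path in which the bonds change, the electronic energy at B3LYP-D3(BJ)/def2-SVP in the gas phase stands at 18.9 kcal/mol below the complex of the two partners; C5-C2 is 1.72 Å long (bond order 0.93), O7-C3 is 1.53 Å long (0.87). The point at 98% of that stretch is not the path's end: its energy stands 11.6 kcal/mol above the minimum at the product end of the path. The step has a -30.5 kcal/mol reaction energy in electronic energy between the minima at the two ends of the path at B3LYP-D3(BJ)/def2-SVP in the gas phase. A basis as small as def2-SVP describes oxidised sulfur poorly. This step's reaction energy is better taken from ωB97M-V/def2-TZVP, which on the same geometries gives -26.1 kcal/mol.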